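`CC(C)(C)[C:9]1=[CH:5]C[CH:8]=[CH:7]1.FC[CH:4]=[O:6]`

The ring of reacting atoms at the saddle point holds six atoms, C5, C9, C7, C8, O6 and C4, and the reaction as drawn shows where each one comes from: `CC(C)(C)[C:9]1=[CH:5]C[CH:8]=[CH:7]1.FC[CH:4]=[O:6]>>CC(C)(C)[C:9]1=[CH:7][C@@H:8]2C[C@H:5]1[C@H:4](CF)[O:6]2`. The step drawn here, read from left to right, is a hetero-Diels-Alder reaction of a diene with a heterodienophile.

The five-membered carbon ring of `CC(C)(C)[C:9]1=[CH:5]C[CH:8]=[CH:7]1` has its double bonds at C5-C9 and C7-C8, a tert-butyl group on C9, and a methylene unit that links C5 and C8. The aldehyde `[O:6]=[CH:4]CF` brings C4, which bears a fluoromethyl group, and O6, the two joined by a double bond. Reading across to `CC(C)(C)[C:9]1=[CH:7][C@@H:8]2C[C@H:5]1[C@H:4](CF)[O:6]2`, two bonds form: C5-C4 and C8-O6. C9-C7 rises to a double bond; C5-C9 drops to a single bond; C7-C8 drops to a single bond; C4-O6 drops to a single bond. In the product, three bridges link C5 and C8: the methylene unit, the pair C9 and C7, and the pair C4 and O6.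

This endo saddle point and the minima on both sides were optimised at B3LYP-D3(BJ)/def2-SVP. Every other level in this discussion is a single point on those geometries. How high is the barrier at the geometry's own level, what is the reaction energy there, and by how much do the two numbers differ at the other levels?

Unless the sentence names something else, read every energy as electronic energy at B3LYP-D3(BJ)/def2-SVP in the gas phase and every barrier as measured from the separated molecules. For the geometry's own level, the calculation arrives at a barrier that comes to 11.0 kcal/mol above the separated molecules, in electronic energy at B3LYP-D3(BJ)/def2-SVP in the gas phase. The step carries a reaction energy of -15.3 kcal/mol between the separate, relaxed molecules of the two sides, in electronic energy at B3LYP-D3(BJ)/def2-SVP in the gas phase.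

The single points begin with M06-2X/6-311+G(d,p). What does this level make of the same saddle point? It returns a barrier that comes to 15.7 kcal/mol above the separated molecules, in electronic energy at M06-2X/6-311+G(d,p)//B3LYP-D3(BJ)/def2-SVP in the gas phase. Put against the starting level, from B3LYP-D3(BJ)/def2-SVP to M06-2X/6-311+G(d,p)//B3LYP-D3(BJ)/def2-SVP the barrier, counted from the separated molecules, rises by 4.7 kcal/mol; both barriers are in electronic energy in the gas phase. For the two sides of the step, the calculation has a reaction energy of -16.4 kcal/mol between the separate, relaxed molecules of the two sides, in electronic energy at M06-2X/6-311+G(d,p)//B3LYP-D3(BJ)/def2-SVP in the gas phase.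

Next stands ωB97X-D/6-311+G(d,p), which keeps the basis set of the level just named. Here the step has a barrier that comes to 16.8 kcal/mol above the separated molecules, in electronic energy at ωB97X-D/6-311+G(d,p)//B3LYP-D3(BJ)/def2-SVP in the gas phase. From B3LYP-D3(BJ)/def2-SVP to ωB97X-D/6-311+G(d,p)//B3LYP-D3(BJ)/def2-SVP the barrier, counted from the separated molecules, rises by 5.8 kcal/mol; both barriers are in electronic energy in the gas phase. The two sides are then separated by a reaction energy of -14.6 kcal/mol between the separate, relaxed molecules of the two sides, in electronic energy at ωB97X-D/6-311+G(d,p)//B3LYP-D3(BJ)/def2-SVP in the gas phase.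

The third single point differs from the second in its basis set alone, and for the saddle point it returns a barrier that comes to 18.8 kcal/mol above the separated molecules, in electronic energy at ωB97X-D/def2-TZVP//B3LYP-D3(BJ)/def2-SVP in the gas phase. From B3LYP-D3(BJ)/def2-SVP to ωB97X-D/def2-TZVP//B3LYP-D3(BJ)/def2-SVP the barrier, counted from the separated molecules, rises by 7.8 kcal/mol; both barriers are in electronic energy in the gas phase. The two ends of the step come out with a reaction energy of -13.2 kcal/mol between the separate, relaxed molecules of the two sides, in electronic energy at ωB97X-D/def2-TZVP//B3LYP-D3(BJ)/def2-SVP in the gas phase.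

The series closes with a single point that keeps the basis set of the third, and the saddle point there gives a barrier that comes to 16.6 kcal/mol above the separated molecules, in electronic energy at ωB97M-V/def2-TZVP//B3LYP-D3(BJ)/def2-SVP in the gas phase. From B3LYP-D3(BJ)/def2-SVP to ωB97M-V/def2-TZVP//B3LYP-D3(BJ)/def2-SVP the barrier, counted from the separated molecules, rises by 5.6 kcal/mol; both barriers are in electronic energy in the gas phase. For the two sides, the last entry is a reaction energy of -15.9 kcal/mol between the separate, relaxed molecules of the two sides, in electronic energy at ωB97M-V/def2-TZVP//B3LYP-D3(BJ)/def2-SVP in the gas phase.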